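Student: What happens to the bonds when this sulfinate ester becomes the sulfone, and how far does the barrier of the step depend on the kind of calculation?

Tutor: Start with the drawing, and with which groups sit on its reacting atoms: `CC[S@:9](=O)[O:7][CH2:5][C:3]#[C:8]c1ccc(OC)cc1>>CC[S:9](=O)(=[O:7])[C:8](c1ccc(OC)cc1)=[C:3]=[CH2:5]`. As drawn, from left to right, this step is a [2,3] rearrangement of a propargyl sulfinate to an allenyl sulfone. In the reactant, S9 carries an ethyl group, a doubly bonded oxygen and O7. O7 links the sulfur to C5, a methylene carbon with two hydrogens. C5 is joined to C3, and C3 is joined by a triple bond to C8, which bears a para-methoxyphenyl ring. The sulfur is bonded to the methylene end of this chain through O7, and the aryl-bearing alkyne carbon C8 lies at the other end of it. C5-O7 breaks and C8-S9 forms. At the saddle point the reacting atoms S9, O7, C5, C3 and C8 form a ring of five atoms. In the product, O7-S9 is a double bond, so S9 bears two doubly bonded oxygens beside the ethyl group and C8. C3-C5 is a double bond too, and C8-C3, a triple bond in the reactant, is a double bond here. C3 thus stands between two double bonds in an allene that ends in the methylene carbon C5, and C8 bears the sulfur and the aryl ring.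

Geometries from B3LYP-D3(BJ)/def2-SVP; on them electronic energies in the gas phase, barriers from the reactant at its lowest located minimum. From B3LYP-D3(BJ)/def2-SVP to ωB97M-V/def2-TZVP this step's barrier goes from 34.0 kcal/mol to 34.8 kcal/mol: by +0.8 kcal/mol. The median move among 85 steps of its class computed alike is -4.6 kcal/mol; eight of ten of those steps lie between -6.4 kcal/mol and +0.5 kcal/mol: this step lies over the upper end of that span. The steps scatter around the class's median move, -4.6 kcal/mol, by more than its size, so mind the allowance first; for a next step computed alike, put the ωB97M-V/def2-TZVP barrier at the B3LYP-D3(BJ)/def2-SVP barrier plus the class's median, allowance 5.1 kcal/mol: in eight of ten cases or more a counted step stayed within the allowance. On this step itself the barrier at B3LYP-D3(BJ)/def2-SVP lies 0.8 kcal/mol from the one at ωB97M-V/def2-TZVP; the median added brings it to 29.4 kcal/mol, 5.4 kcal/mol away: outside the allowance; for this one step adding the median widens the miss. This step is one of the 85 steps counted.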